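Problem. The step to be treated is `N[C:2](=O)[C@@H:3](O)[CH:8]=[C:7]=O>>N[C:2](=O)[C:7](=O)/[CH:8]=[CH:3]\O`, in which the carboxamide carbon C2 changes its carbon partner within one molecule. How high is the barrier of this step, and what is its reaction energy? For the convention, energies are given in electronic energy at B3LYP-D3/TZVP in the gas phase, unless something else is named, and a barrier is counted from the reactant as the data set optimised it on its own. The RGD1 data set gives the energies, at B3LYP-D3/TZVP; ours, on the set's geometries, are the bond orders and charges, at B3LYP-D3(BJ)/def2-SVP; the set assigned the saddle point to this reaction with a trained classifier, and it reports no path followed from it at a DFT level. The data set lists this step in the opposite direction: the side told here as the reactant is the one that it lists as the product, and the barrier told here is counted from the data set's own energies of the saddle point and of that side.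

Solution. The reactant `N[C:2](=O)[C@@H:3](O)[CH:8]=[C:7]=O` is read atom by atom. C2 is the carbonyl carbon of a primary amide. It is bonded to C3, a carbon that carries a hydroxyl group and one hydrogen. C3 is bonded to C8, and C8 is joined by a double bond to C7, which in turn is joined by a double bond to a terminal oxygen. The reactant is thus a ketene with a hydroxy amide attached to its carbon end.

In the product `N[C:2](=O)[C:7](=O)/[CH:8]=[CH:3]\O` the amide carbon C2 is bonded to C7, which is now a ketone carbonyl between the amide and an alkene. C8 and C3 form that alkene, and C3 keeps its hydroxyl group, so the product holds an enol.

Setting the two drawings side by side gives the list of changes. C2-C3 breaks. C2-C7 forms. C7-C8 drops to a single bond. C3-C8 rises to a double bond. No hydrogen changes its place, and both sides are one molecule. The amide group is therefore handed from C3 to C7, two positions apart on the carbon chain, with C8 between them.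

What kind of transition state does this require? C2 has to be in reach of both C3 and C7, and these two are linked through C8, so the reacting atoms C2, C3, C8 and C7 form a ring of four atoms.

How far is C2 from its two partners in that ring? The calculation gives C2-C3 at 2.21 Å and C2-C7 at 2.12 Å at the transition state.

How much bonding is left in the one contact and present in the other? For what follows, charges are IAO charges and bond orders are Wiberg bond orders in the IAO basis, at B3LYP-D3(BJ)/def2-SVP on the data set's geometries. The saddle point has C2-C3 with a bond order of 0.31 at the transition state and C2-C7 with a bond order of 0.33. In terms of each bond's own change, C2-C3 has made 66% of its change in bond order, and C2-C7 has made 36% of its change in bond order.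

What has become of the two bonds of the chain, which exchange their double-bond character between the drawings? The calculation gives C7-C8 with a bond order of 1.48 and C3-C8 with a bond order of 1.20.

Where does the saddle point stand between the two sides? On the two bonds to C2, on average the two forming and breaking bonds stand at 51% of their change in bond order, and the transition state is central.

How high is the climb to a four-membered ring in which C2 is held by two partial bonds? The calculation gives a barrier of 59.3 kcal/mol in electronic energy at B3LYP-D3/TZVP in the gas phase (above the reactant as the data set optimised it on its own).

How do a ketene with a saturated hydroxyl-bearing carbon and a keto amide with an enol compare in energy? The calculation gives a reaction energy of -17.7 kcal/mol in electronic energy at B3LYP-D3/TZVP in the gas phase (between the molecules of the two sides, each as the data set optimised it on its own).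

What does the way back cost? The calculation gives a reverse barrier in electronic energy at B3LYP-D3/TZVP in the gas phase (above the product as the data set optimised it on its own) that comes to 77.0 kcal/mol.

The answer: a barrier of 59.3 kcal/mol in electronic energy at B3LYP-D3/TZVP in the gas phase (above the reactant as the data set optimised it on its own); a reaction energy of -17.7 kcal/mol in electronic energy at B3LYP-D3/TZVP in the gas phase (between the molecules of the two sides, each as the data set optimised it on its own).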